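`O=C[C@@H]1[O:9][CH2:1]1`

Take the bonds to be made and broken, H1a-H1b on the one hand, C1-H1a and C1-H1b on the other, and read them from the reaction as drawn: `O=C[C@@H]1[O:9][CH2:1]1>>[H][H].O=C[C@@H]1[O+:9]=[C-:1]1`. A hydrogen-hydrogen bond forms, two carbon-hydrogen bonds break and a carbon-oxygen single bond becomes a double bond: this pattern the step shares with the other members of its class, steps that start from one molecule, all from two public data sets, all recomputed at one level. For the class it counts which bonds change and which of them share an atom, nothing else in the molecule; no member has more than 8 non-hydrogen atoms.

What is the starting molecule? It is an epoxide, a three-membered ring of C1, O9 and one unlabelled carbon, and that unlabelled carbon carries an aldehyde group and one hydrogen. Where do the reacting atoms sit? C1 is the methylene carbon of the ring: it bears H1a and H1b, and it is bonded to O9 and to the unlabelled ring carbon. O9 is the ring oxygen and bears no hydrogen. What becomes of the two hydrogens? H1a and H1b, both taken from C1, leave as a molecule of dihydrogen. What is new in the other product? C1-O9 rises to a double bond inside the three-membered ring, O9 now bears a formal positive charge, and C1 bears a formal negative charge and no hydrogen. At the saddle point, three of the four named atoms form a ring, and the fourth lies outside it.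

B3LYP-D3(BJ)/def2-SVP, gas phase, for energies, geometries and harmonic frequencies alike; in this class one molecule passes through the saddle point, and both barriers count from the minimum at the reactant end of the path. At absolute zero the vibrations still hold energy, the zero-point energy; its change up to the saddle point corrects the electronic barrier. The electronic barrier of this step, 89.0 kcal/mol, becomes 82.8 kcal/mol with zero-point energy: the correction amounts to -6.2 kcal/mol. -6.6 kcal/mol is the median correction over 64 of the class's steps, and -7.0 kcal/mol to -6.3 kcal/mol holds four in five of them; the step told here lies over that range. Taking 6.6 kcal/mol off the electronic barrier of each of these steps gave the one with zero-point energy to within 0.4 kcal/mol in at least four cases in five: the margin to keep. For this step the median correction gives 82.4 kcal/mol, the computed barrier 82.8 kcal/mol: a gap of 0.4 kcal/mol, inside the margin; the margin is the longer of that range's two sides from the median, so a step beyond the end nearer the median can still lie inside it.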